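`O=[CH:4][C@H:1](CO)[C:9]#[CH:7]`

Bonds to sort out here: C4-C7 has to form and C1-C4 has to break, in `O=[CH:4][C@H:1](CO)[C:9]#[CH:7]>>O=[CH:4][CH:7]=[C:9]=[CH:1]CO`. By its class are meant the steps of two public data sets, computed anew, that share its pattern of bonds formed, broken and changed in order between the same elements. One molecule goes in and one comes out, with the same five carbons and two oxygens on both sides. Reading the reactant: it's a small branched aldehyde that also carries a terminal alkyne. C1 is the hub, a stereocentre drawn with a defined configuration, and it bears one hydrogen, a hydroxymethyl group, the formyl carbon C4 and the alkyne carbon C9. C4 holds its oxygen by a double bond and has one hydrogen, and its remaining bond goes to C1. C9 is the inner alkyne carbon: no hydrogen, a single bond to C1, a triple bond to C7. C7 is the alkyne end and carries one hydrogen. The hydroxymethyl group stays on C1 throughout, and its atoms carry no labels. Now the changes. The formyl group shifts as a unit from C1 to C7: C1-C4 breaks, and C4-C7 is the new bond. Two further bonds change in order. C1-C9, drawn single in the reactant, rises to a double bond. C9-C7, drawn triple in the reactant, is drawn double in the product. Every hydrogen stays on its carbon. At the saddle point the reacting atoms C1, C4, C7 and C9 form a ring of four atoms. What's new in the product is an allene with C9 as its middle carbon, the formyl group on C7 and the hydroxymethyl group on C1, and C1 is no longer drawn as a stereocentre. Both barriers are electronic energies in the gas phase, counted from the minimum at the reactant end of the path, on geometries from B3LYP-D3(BJ)/def2-SVP. -0.3 kcal/mol: by so much this step's barrier moves from B3LYP/def2-SVP, 54.5 kcal/mol, to B3LYP-D3(BJ)/def2-SVP, 54.2 kcal/mol. The 32 steps of its class computed alike show -0.9 kcal/mol in the median for that change, eight of ten between -1.7 kcal/mol and -0.5 kcal/mol: this step lies over the upper end of that span. What to allow for on a next step of this class computed alike: 0.8 kcal/mol around the barrier at B3LYP/def2-SVP with the class's median added, as in eight of ten or more of these steps. For this step too the sum came within the allowance: 53.6 kcal/mol, 0.6 kcal/mol from its barrier at B3LYP-D3(BJ)/def2-SVP; that allowance is the span's longer side: a step can lie beyond the nearer end of the span and within the allowance; with nothing added the two barriers lie 0.3 kcal/mol apart; this step is one of the 32 steps counted.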